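The one bond that has to be made in `FC(F)(F)[C:7](=[CH2:6])[CH-:8][N+:9]#[C:2]c1cccc(Cl)c1>>FC(F)(F)[C:7]1=[CH:8][N:9]=[C:2](c2cccc(Cl)c2)[CH2:6]1` is C2-C6, and no bond is drawn as broken. C2 carries the chlorophenyl group and is bonded to N9. C6 is the methylene end of the double bond to C7, and C7 carries the trifluoromethyl group. C7 is also bonded to C8, the carbon with the formal negative charge, and C8 is bonded to N9, which bears the formal positive charge. The chain C6, C7, C8, N9, C2 thus has C6 and C2 as its two ends, so a ring of five atoms closes in the product. As drawn, from left to right, this step is a 1,5-electrocyclisation of a C-vinyl nitrile ylide. As drawn, C7-C6 drops to a single bond, C8-C7 rises to a double bond, and C2-N9 goes from a triple to a double bond. The product carries no formal charges.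

The saddle point and the minima on both sides were optimised at B3LYP-D3(BJ)/def2-SVP in the gas phase; every other level is a single point on those geometries. How high is the barrier to closing C2-C6? How far does that number differ from one level to the next? And what does each level give for the reaction energy? Throughout, energies are given in electronic energy at B3LYP-D3(BJ)/def2-SVP in the gas phase and a barrier is counted from the reactant at its lowest located minimum, unless something else is named.

For the closure of C2-C6, the calculation finds a barrier of 12.8 kcal/mol at B3LYP-D3(BJ)/def2-SVP in the gas phase, in electronic energy, above the reactant at its lowest located minimum. The first single point comes to a barrier of 12.5 kcal/mol at M06-2X/6-31G(d)//B3LYP-D3(BJ)/def2-SVP in the gas phase, in electronic energy, above the reactant at its lowest located minimum. The second single point yields a barrier of 10.6 kcal/mol at ωB97X-D/def2-TZVP//B3LYP-D3(BJ)/def2-SVP in the gas phase, in electronic energy, above the reactant at its lowest located minimum.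

Now the reaction energies, for the change from the open chain to the ring. The ring closure comes out with a -43.4 kcal/mol reaction energy at B3LYP-D3(BJ)/def2-SVP in the gas phase, in electronic energy, between the reactant and the product, each at its lowest located minimum. The first single point yields a -51.0 kcal/mol reaction energy at M06-2X/6-31G(d)//B3LYP-D3(BJ)/def2-SVP in the gas phase, in electronic energy, between the reactant and the product, each at its lowest located minimum. The second single point brings a -51.7 kcal/mol reaction energy at ωB97X-D/def2-TZVP//B3LYP-D3(BJ)/def2-SVP in the gas phase, in electronic energy, between the reactant and the product, each at its lowest located minimum.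

How far do the barriers of the two single points stand from the barrier of the optimisation? For the first single point, from B3LYP-D3(BJ)/def2-SVP to M06-2X/6-31G(d)//B3LYP-D3(BJ)/def2-SVP the barrier, counted from the reactant at its lowest located minimum, moves by 0.3 kcal/mol: the two values count as about the same; both barriers are in electronic energy in the gas phase. For the second, from B3LYP-D3(BJ)/def2-SVP to ωB97X-D/def2-TZVP//B3LYP-D3(BJ)/def2-SVP the barrier, counted from the reactant at its lowest located minimum, falls by 2.2 kcal/mol; both barriers are in electronic energy in the gas phase.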